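The question is which bonds have to be made and broken in `N1[C@@H]2[C@H]1[CH2:6][C@@H:3]2[OH:8]>>N1[C@@H]([CH:3]=[O:8])[C@H]1[CH3:6]`, and what the calculation gives for the barrier of this step. Its class: steps of two public data sets, computed anew, in which bonds between the same elements form, break and change their order in the same pattern.

The bond C6-H8 has to be made, and the bonds O8-H8 and C3-C6 have to be broken, while O8-C3 rises to a double bond. The reactant, `[OH:8][C@H:3]1[CH2:6][C@H]2N[C@@H]12`, is a neutral bicyclic alcohol with five ring atoms. A three-membered aziridine ring of one nitrogen and two carbons shares its carbon-carbon bond with a four-membered carbocycle, whose other two members are C3 and C6. C3 carries the hydroxyl group, O8 with H8, and one hydrogen, and it is bonded to C6 and to one of the two shared carbons. C6 is a methylene group, bonded to C3 and to the other shared carbon. The ring nitrogen bears one hydrogen and no further substituent. H8 is the hydrogen that leaves O8 and ends up on C6. C3-C6 is a bond of the four-membered ring; that ring opens when the bond breaks, and the aziridine ring stays. At the saddle point the reacting atoms form a ring of four atoms: C3, C6, H8 and O8. The product, `[CH3:6][C@H]1N[C@H]1[CH:3]=[O:8]`, is an aziridine with a new substituent on each ring carbon: C3 is now a formyl group, bearing one hydrogen and a double bond to O8, and C6 is now a methyl group, bearing the former H8 as its third hydrogen.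

Geometries from B3LYP-D3(BJ)/def2-SVP; on them electronic energies in the gas phase, barriers from the minimum at the reactant end of the path. From M06-2X/def2-TZVP to ωB97M-V/def2-TZVP this step's barrier goes from 79.6 kcal/mol to 79.4 kcal/mol: by -0.2 kcal/mol. Over 194 steps of the class, computed alike, that change has a median of -0.3 kcal/mol; its middle eight tenths run from -1.2 kcal/mol to 0.0 kcal/mol: this step lies inside that span. A small median move, -0.3 kcal/mol: what counts on a next step of this class computed alike is the allowance, 0.9 kcal/mol around the barrier at M06-2X/def2-TZVP with the median added: it held in eight of ten or more of these steps. For this step too the sum came within the allowance: 79.3 kcal/mol, 0.1 kcal/mol from its barrier at ωB97M-V/def2-TZVP; without the median added the miss is 0.2 kcal/mol; this step is itself among the 194 steps counted.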